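`[H]/[N:1]=[NH+:2]\[C-:5](C)O.C[CH2:6]C`

As drawn, a hydroxyl group and a methyl group sit on the reacting carbon C5 of the nitrogen-bearing molecule, and two methyl groups sit on the reacting carbon C6 of propane: `[H]/[N:1]=[NH+:2]\[C-:5](C)O.C[CH2:6]C>>C[C:5](O)([NH:2][NH2:1])[CH:6](C)C`. The steps of one class all share one pattern of changing bonds between the same elements; in this step a carbon-carbon bond forms, a hydrogen-nitrogen bond forms, a carbon-hydrogen bond breaks and a nitrogen-nitrogen double bond becomes a single bond; the members are steps that start from two molecules, taken from a public data set and computed anew. Membership goes by the changing bonds and by which of them share an atom, not by what else the molecules bear; the largest member has 9 non-hydrogen atoms.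

The nitrogen-bearing molecule, `[H]/[N:1]=[NH+:2]\[C-:5](C)O`, has a chain of three reacting heavy atoms, N1, N2 and C5. N1 carries one hydrogen and is double-bonded to N2. N2 also carries one hydrogen, bears a formal positive charge and is singly bonded to C5, which bears a formal negative charge. The molecule is neutral overall, with the two formal charges on neighbouring atoms. The other molecule, `C[CH2:6]C`, is propane. Its central carbon, C6, carries two hydrogens, one of which is H6. Two bonds form in this step and one breaks. C5-C6 forms and joins the two molecules through carbon. C6-H6 breaks and N1-H6 forms, which places H6 on N1. The product, `C[CH:6](C)[C:5](C)(O)[NH:2][NH2:1]`, carries no formal charges. Its new carbon-carbon bond makes C5 a carbon with four non-hydrogen neighbours: the hydroxyl oxygen, the methyl carbon, N2 and C6. C6 now bears one hydrogen, and N1 bears two.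

Barriers from the separated molecules, in electronic energy, in the gas phase, on geometries optimised at B3LYP-D3(BJ)/def2-SVP. At B3LYP-D3(BJ)/def2-SVP this step's barrier is 30.6 kcal/mol, at ωB97M-V/def2-TZVP 34.9 kcal/mol: a move by +4.3 kcal/mol. The 44 steps of its class computed alike show +2.3 kcal/mol in the median for that change, eight of ten between +0.8 kcal/mol and +4.4 kcal/mol: this step lies inside that span. The barrier at ωB97M-V/def2-TZVP of a next step computed alike is estimated by its barrier at B3LYP-D3(BJ)/def2-SVP with the class's median added, give or take 2.1 kcal/mol: in the class itself that held for eight of ten or more of the steps. With nothing added this step's barriers at B3LYP-D3(BJ)/def2-SVP and at ωB97M-V/def2-TZVP lie 4.3 kcal/mol apart; adding the median gives 32.9 kcal/mol and leaves 2.0 kcal/mol: within the allowance. This step belongs to the 44 steps counted.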